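`N#Cc1ccc(/[CH:3]=[CH:4]\[CH2:9][N:5]=[N+:2]=[N-:1])cc1`

Notes to self: one saddle point, several numbers that all get called the barrier.

C3 carries a benzene ring with a cyano group at the para position, plus one hydrogen, and is double-bonded to C4. C4 has one hydrogen and is joined to C9, a methylene carbon. C9 holds the azide chain through N5, then comes the central N2, then the terminal N1. So the allyl unit has the ring at one end and the azide at the other. The drawn step: `N#Cc1ccc(/[CH:3]=[CH:4]\[CH2:9][N:5]=[N+:2]=[N-:1])cc1>>N#Cc1ccc([C@H:3]([CH:4]=[CH2:9])[N:1]=[N+:2]=[N-:5])cc1`. The step drawn here, read from left to right, is a [3,3]-sigmatropic shift of an allylic azide (Winstein rearrangement).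

Reading the two sides: N1-C3 forms and N5-C9 breaks. C9-C4 rises to a double bond, and C4-C3 drops to a single bond. In the product C3 bears the ring, a hydrogen and the azide, attached through N1, and C9 is the methylene end of a vinyl group. N5 is the terminal nitrogen there. The allyl unit and the azide chain have both turned end for end.

What is open: how high is the barrier of this shift? Counted from where? And what do other levels give for the same structures? Taking these one at a time.

Convention for everything below: unless something else is named, an energy here is an electronic energy at ωB97M-V/def2-TZVP on geometries from B3LYP-D3(BJ)/def2-SVP in the gas phase, and a barrier is counted from the reactant at its lowest located minimum. On that footing, this shift has a barrier above the reactant at its lowest located minimum, in electronic energy at ωB97M-V/def2-TZVP//B3LYP-D3(BJ)/def2-SVP in the gas phase that comes to 28.7 kcal/mol.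

Now the starting point. One molecule reacts here, so there are no two partners to separate. The path has a minimum at its reactant end, and that minimum is a starting point of its own. From it, the same saddle point has a barrier above the minimum at the reactant end of the path, in electronic energy at ωB97M-V/def2-TZVP//B3LYP-D3(BJ)/def2-SVP in the gas phase that comes to 28.5 kcal/mol.

Next question: what does each level give for this one saddle point? Keeping the structures of the saddle point and of the minima on both sides as B3LYP-D3(BJ)/def2-SVP gave them, the barrier in electronic energy above the reactant at its lowest located minimum in the gas phase is 26.9 kcal/mol at B3LYP-D3(BJ)/def2-SVP, 30.3 kcal/mol at PBE0-D3(BJ)/def2-SVP, 30.7 kcal/mol at ωB97X-D/6-311+G(d,p) and 28.7 kcal/mol at ωB97M-V/def2-TZVP. And what is each shift against the level that made the geometries? Taking that level as the reference, in electronic energy in the gas phase, the change from B3LYP-D3(BJ)/def2-SVP to PBE0-D3(BJ)/def2-SVP//B3LYP-D3(BJ)/def2-SVP raises the barrier, counted from the reactant at its lowest located minimum, by 3.4 kcal/mol. On the same reference, in electronic energy in the gas phase, the change from B3LYP-D3(BJ)/def2-SVP to ωB97X-D/6-311+G(d,p)//B3LYP-D3(BJ)/def2-SVP raises the barrier, counted from the reactant at its lowest located minimum, by 3.8 kcal/mol.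

Last, where the step leads. The shift ends with a reaction energy of 1.9 kcal/mol between the minima at the two ends of the path, in electronic energy at ωB97M-V/def2-TZVP//B3LYP-D3(BJ)/def2-SVP in the gas phase. The geometry level has a reaction energy of 3.3 kcal/mol between the minima at the two ends of the path, in electronic energy at B3LYP-D3(BJ)/def2-SVP in the gas phase.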